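In `CC(=O)c1ccc([N:8]([SiH3:7])[C:9](C)=[O:5])cc1>>CC(=O)c1ccc(/[N:8]=[C:9](\C)[O:5][SiH3:7])cc1`, Si7-O5 forms. Si7-N8 breaks in the same step. As drawn, from left to right, this step is a 1,3-shift of a silyl group from nitrogen to oxygen. The reactant is a tertiary amide: N8 carries the silyl group through Si7, a benzene ring, and the carbonyl carbon C9. C9 in turn bears a methyl group and the doubly bonded oxygen O5. The atoms in play form an open chain of four, Si7, N8, C9 and O5, with C9 between the nitrogen and the oxygen. Si7 carries three hydrogens, and these stay on silicon on both sides of the arrow. The benzene ring is para-disubstituted: opposite N8 stands an acetyl group, attached to the ring through its carbonyl carbon. This ketone group carries no labels, and none of its bonds changes as drawn. One molecule goes in and one comes out, with the same atoms on each side, and neither structure shows a formal charge. Two other bonds change in the same step: N8-C9 rises to a double bond, and C9-O5 drops to a single bond. The product is a silyl imidate. New in it are the Si7-O5 bond and the N8-C9 double bond; N8 now bears the benzene ring and C9 and has lost its silicon, while O5 bears the silyl group and stays bonded to C9, which keeps its methyl group. Both barriers are electronic energies in the gas phase, counted from the reactant at its lowest located minimum, on geometries from B3LYP-D3(BJ)/def2-SVP. Between M06-2X/def2-TZVP and ωB97M-V/def2-TZVP this step's barrier moves by -0.5 kcal/mol: from 10.8 kcal/mol to 10.3 kcal/mol. Over 77 steps of the class, computed alike, that change has a median of -1.3 kcal/mol; its middle eight tenths run from -1.7 kcal/mol to -0.8 kcal/mol: this step lies over the upper end of that span. For a next step of this class computed alike: add the class's median to the barrier at M06-2X/def2-TZVP and allow for 0.5 kcal/mol: so near the sum came to the barrier at ωB97M-V/def2-TZVP in eight of ten or more of these steps. This step's own sum, 9.5 kcal/mol, misses its barrier at ωB97M-V/def2-TZVP by 0.8 kcal/mol: more than the allowance.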